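`CC(C)(C)[C:6]1=[C:1](C)[CH2:5]O[CH2:4]1`

A tert-butyl group sits on C6 and a methyl group on C1, the two carbons of the ring double bond. Beside them stand the reacting carbons, C5 next to C1 and C4 next to C6, each carrying two hydrogens and each bonded to the ring oxygen. The step as drawn is `CC(C)(C)[C:6]1=[C:1](C)[CH2:5]O[CH2:4]1>>CC(C)(C)[c:6]1[c:1](C)[cH:5]o[cH:4]1.[H][H]`. As drawn, from left to right, this step is a loss of dihydrogen from a five-membered ring (a 1,4-elimination across the ring). The C5-H5 and H4-C4 bonds break and H4-H5 forms. In the drawn product, C1-C5 and C4-C6 each rise to a double bond and C6-C1 drops to a single bond.

From the structures, the step would need C5-H5 and H4-C4 to stretch strongly while H4-H5 would still be weak. The two hydrogens would have to come close across the ring. The forecaster pictured a late saddle point from this. The forecaster judged the methyl and tert-butyl groups to be spectators. For the overall balance, the new furan ring should return some stabilisation. The forecaster reasoned that this return would fall short of the cost of trading two carbon-hydrogen bonds for H4-H5 and one further carbon-carbon pi bond. The step should therefore be uphill in electronic energy.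

What follows is electronic energy at ωB97M-V/def2-TZVP on geometries from B3LYP-D3(BJ)/def2-SVP in the gas phase wherever nothing else is named, with each barrier counted from the reactant at its lowest located minimum. The saddle point stands at a barrier of 52.9 kcal/mol in electronic energy above the reactant at its lowest located minimum at ωB97M-V/def2-TZVP//B3LYP-D3(BJ)/def2-SVP in the gas phase. On that climb, the blind forecast of 60.0 kcal/mol for the barrier in electronic energy above the reactant at its lowest located minimum at ωB97M-V/def2-TZVP//B3LYP-D3(BJ)/def2-SVP in the gas phase came out 7.1 kcal/mol too high.

Zero-point energy comes next, with a barrier of 48.5 kcal/mol in electronic energy with zero-point energy above the reactant at its lowest located minimum at ωB97M-V/def2-TZVP//B3LYP-D3(BJ)/def2-SVP in the gas phase. Enthalpy gives a barrier of 48.0 kcal/mol in enthalpy above the reactant at its lowest located minimum at ωB97M-V/def2-TZVP//B3LYP-D3(BJ)/def2-SVP in the gas phase. Free energy then shows a barrier of 49.6 kcal/mol in free energy (harmonic, 1 atm) above the reactant at its lowest located minimum at ωB97M-V/def2-TZVP//B3LYP-D3(BJ)/def2-SVP in the gas phase.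

The treatment of low modes after Grimme places each vibration's entropy between that of a harmonic oscillator and that of a free rotor, the softer the vibration the closer to the rotor, and it keeps zero-point energy and enthalpy harmonic. With that treatment the calculation has a barrier of 49.2 kcal/mol in free energy (low modes after Grimme, 1 atm) above the reactant at its lowest located minimum at ωB97M-V/def2-TZVP//B3LYP-D3(BJ)/def2-SVP in the gas phase.

Now the standard state. The harmonic treatment gives a barrier of 49.6 kcal/mol in free energy (harmonic, 1 M) above the reactant at its lowest located minimum at ωB97M-V/def2-TZVP//B3LYP-D3(BJ)/def2-SVP in the gas phase. The Grimme treatment gives a barrier of 49.2 kcal/mol in free energy (low modes after Grimme, 1 M) above the reactant at its lowest located minimum at ωB97M-V/def2-TZVP//B3LYP-D3(BJ)/def2-SVP in the gas phase.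

Where does the count begin? It can also start at the path's own end, and there the calculation has a barrier of 52.9 kcal/mol in electronic energy above the minimum at the reactant end of the path at ωB97M-V/def2-TZVP//B3LYP-D3(BJ)/def2-SVP in the gas phase.

Where does the step lead? The smaller basis gives a reaction energy of 11.0 kcal/mol in electronic energy between the minima at the two ends of the path at B3LYP-D3(BJ)/def2-SVP in the gas phase. The path has a reaction energy of 12.2 kcal/mol in electronic energy between the minima at the two ends of the path at ωB97M-V/def2-TZVP//B3LYP-D3(BJ)/def2-SVP in the gas phase. The products have a reaction energy of 13.5 kcal/mol in electronic energy between the separate, relaxed molecules of the two sides at ωB97M-V/def2-TZVP//B3LYP-D3(BJ)/def2-SVP in the gas phase. The blind forecast of 14.0 kcal/mol for the reaction energy in electronic energy between the separate, relaxed molecules of the two sides at ωB97M-V/def2-TZVP//B3LYP-D3(BJ)/def2-SVP in the gas phase came out 0.5 kcal/mol too high, which counts as a hit.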